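Step to work through: `c1ccc(/[CH:3]=[CH:5]\[O:1][CH2:6][C:9]#[CH:4])nc1>>c1ccc([C@H:3]([CH:4]=[C:9]=[CH2:6])[CH:5]=[O:1])nc1`. C3 carries the pyridine ring, attached at the ring carbon next to nitrogen, and C3 is double-bonded to C5. C5 bears O1, which links the vinyl unit to C6, a methylene. C6 is joined to C9, the inner alkyne carbon, and C4 is the alkyne's end, with one hydrogen on it.

The step drawn here, read from left to right, is a propargyl Claisen-type [3,3]-sigmatropic rearrangement to an allene.

Reading the two sides: C3-C4 forms and O1-C6 breaks. C5-O1 rises to a double bond, C3-C5 drops to a single bond, C4-C9 drops from a triple to a double bond, and C6-C9 rises to a double bond. C3, C5, O1, C6, C9 and C4 form a ring of six atoms at the transition state. The product has an aldehyde at C5 and an allene across C4, C9 and C6.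

The forecaster reasoned that the linear alkyne must bend toward the allene geometry, which should make the step a little harder than the allyl case. Against that, the pyridine ring should ease the partial radical or cationic character at C3. For the energy of the whole step, the forecaster argued that gaining a carbonyl double bond and a new carbon-carbon single bond should pay for losing a carbon-oxygen single bond and a carbon-carbon double bond. It also expected the allene to cost a good portion of that gain, leaving a moderate net release of energy.

So how high is the climb? The level is ωB97M-V/def2-TZVP//B3LYP-D3(BJ)/def2-SVP in the gas phase and the energies are given in electronic energy, unless something else is named; a barrier is counted from the reactant at its lowest located minimum. The calculation gives a 31.9 kcal/mol barrier in electronic energy above the reactant at its lowest located minimum at ωB97M-V/def2-TZVP//B3LYP-D3(BJ)/def2-SVP in the gas phase. The blind forecast of 30.0 kcal/mol for the barrier in electronic energy above the reactant at its lowest located minimum at ωB97M-V/def2-TZVP//B3LYP-D3(BJ)/def2-SVP in the gas phase came out 1.9 kcal/mol too low, which counts as a hit.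

Where does the count start? The minimum at the reactant end of the path is a starting point of its own, and from it the calculation has a 31.9 kcal/mol barrier in electronic energy above the minimum at the reactant end of the path at ωB97M-V/def2-TZVP//B3LYP-D3(BJ)/def2-SVP in the gas phase.

Now the level, with the geometries left as they are. On the geometries optimised at B3LYP-D3(BJ)/def2-SVP, the saddle point's and those of the minima on both sides, the barrier in electronic energy above the reactant at its lowest located minimum in the gas phase comes to 26.8 kcal/mol at B3LYP-D3(BJ)/def2-SVP, 28.9 kcal/mol at B3LYP/6-31G(d), 32.1 kcal/mol at M06-2X/6-31G(d), 31.7 kcal/mol at ωB97X-D/6-311+G(d,p) and 31.9 kcal/mol at ωB97M-V/def2-TZVP. Taking the shifts one at a time, in electronic energy in the gas phase, the change from B3LYP-D3(BJ)/def2-SVP to B3LYP/6-31G(d)//B3LYP-D3(BJ)/def2-SVP raises the barrier, counted from the reactant at its lowest located minimum, by 2.1 kcal/mol. Next, in electronic energy in the gas phase, the change from B3LYP-D3(BJ)/def2-SVP to M06-2X/6-31G(d)//B3LYP-D3(BJ)/def2-SVP raises the barrier, counted from the reactant at its lowest located minimum, by 5.3 kcal/mol. And in electronic energy in the gas phase, the change from B3LYP-D3(BJ)/def2-SVP to ωB97X-D/6-311+G(d,p)//B3LYP-D3(BJ)/def2-SVP raises the barrier, counted from the reactant at its lowest located minimum, by 4.9 kcal/mol.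

Last, where the step leads. The path ends with a -19.7 kcal/mol reaction energy in electronic energy between the minima at the two ends of the path at ωB97M-V/def2-TZVP//B3LYP-D3(BJ)/def2-SVP in the gas phase. Beside it stands a -19.5 kcal/mol reaction energy in electronic energy between the minima at the two ends of the path at B3LYP-D3(BJ)/def2-SVP in the gas phase. Next comes a -20.4 kcal/mol reaction energy in electronic energy between the separate, relaxed molecules of the two sides at ωB97M-V/def2-TZVP//B3LYP-D3(BJ)/def2-SVP in the gas phase. The blind forecast of -12.0 kcal/mol for the reaction energy in electronic energy between the separate, relaxed molecules of the two sides at ωB97M-V/def2-TZVP//B3LYP-D3(BJ)/def2-SVP in the gas phase came out 8.4 kcal/mol too high.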